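Notes to self on the closure of `CC(/C=C\N)=C(N)N` to `CC1=C[C@@H](N)C1(N)N`. On seeing the structures, the forecaster thought of a four-electron ring closure of a conjugated chain into a four-membered ring. It reasoned that nothing would sit between the open chain and the ring.

What the drawing itself says, for my own orientation. The labelled reaction is `C[C:4](=[C:3](N)N)/[CH:6]=[CH:7]\N>>C[C:4]1=[CH:6][C@@H:7](N)[C:3]1(N)N`. C3 carries two amino groups and is doubly bonded to C4, which carries the methyl group. C7 carries one amino group and is doubly bonded to C6. C3-C7 forms, and that new bond makes a ring of four atoms out of C3, C4, C6 and C7. C3-C4 drops to a single bond. C4-C6 rises to a double bond. C6-C7 drops to a single bond. In the ring C3 has four single bonds, two of them to nitrogen, and C7 has become a stereocentre with its amino group.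

Now the reasoning behind the guesses. The forecaster argued that both chain ends bear amino groups, and it reasoned that such a pairing would give no polarised route to cheapen the closure. The forecaster held that C3 would give up the conjugation of both nitrogen lone pairs once it is saturated. It reasoned that the small ring would cost energy on top of that. From these two costs the forecaster concluded that the product should lie above the open chain. The forecaster inferred that the transition state would therefore be late, and it expected the forming C3-C7 contact to be already rather short there. For the barrier the forecaster expected a value above that of the unsubstituted chain.

Then the calculation. For the shape of the path, the path has a single stage. The saddle point, with its reacting atoms in a ring of four, has a single imaginary frequency of 482i cm-1. For the new bond the calculation gives a C3-C7 distance of 2.21 Å at the transition state, against a C3-C7 distance of 1.61 Å at the product end of the path.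

A convention to fix ahead of the bonding numbers: the bond orders are of Wiberg's kind, in the IAO basis and the charges are IAO charges, at B3LYP-D3(BJ)/def2-SVP. At the saddle point the calculation finds C3-C7 with a bond order of 0.42 at the transition state and C3-C4 with a bond order of 1.17. The other two ring bonds come out as C4-C6 with a bond order of 1.55 and C6-C7 with a bond order of 1.29. For the new bond, C3-C7 stands at 45% of its change in bond order.

How polarised are the two ends? The calculation puts a charge of 0.19 e on C3 at the reactant end of the path and a charge of -0.05 e on C7. At the top of the path it gives a charge of 0.22 e on C3 at the transition state and a charge of -0.09 e on C7.

Now the energies, with the convention stated once: unless something else is named, an energy here is an electronic energy at ωB97M-V/def2-TZVP on geometries from B3LYP-D3(BJ)/def2-SVP in the gas phase, and a barrier is counted from the minimum at the reactant end of the path. According to the calculation, the same saddle point gives a barrier in electronic energy above the minimum at the reactant end of the path in the gas phase of 51.9 kcal/mol at B3LYP-D3(BJ)/def2-SVP, 55.4 kcal/mol at M06-2X/def2-TZVP and 53.6 kcal/mol at ωB97M-V/def2-TZVP. For the ring relative to the open chain the calculation gives a reaction energy of 14.2 kcal/mol in electronic energy between the minima at the two ends of the path at ωB97M-V/def2-TZVP//B3LYP-D3(BJ)/def2-SVP in the gas phase.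

Verdicts, item by item. On the length of the new bond: the blind forecast of 2.10 Å for C3-C7 at the transition state came out 0.11 Å too short, which counts as a hit. On where the saddle point sits along the path: the blind forecast that the transition state would be late does not hold: the transition state is central. On the height of the climb: the blind forecast of 38.0 kcal/mol for the barrier in electronic energy above the minimum at the reactant end of the path at ωB97M-V/def2-TZVP//B3LYP-D3(BJ)/def2-SVP in the gas phase came out 15.6 kcal/mol too low.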